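`c1ccc([CH:5]=[N+:8]=[N-:9])cc1.FC(F)(F)[C:6]#[CH:7]>>FC(F)(F)[C:6]1=[CH:7][N:9]=[N:8][C@@H:5]1c1ccccc1`

`CC(C)(C)[CH:5]=[N+:8]=[N-:9].FC(F)(F)[C:6]#[CH:7]>>CC(C)(C)[C@@H:5]1[N:8]=[N:9][CH:7]=[C:6]1C(F)(F)F`

One class holds both reactions shown: taken from left to right as drawn, either one is a 1,3-dipolar cycloaddition of a diazo compound to an alkyne.

The same alkyne stands on the left-hand side of both reactions, with a trifluoromethyl group on C6 and a hydrogen on C7, and in both the right-hand side is one molecule built around a ring of five atoms. Beside the alkyne, the left-hand side of the phenyl member holds a diazo compound with a phenyl group, and that of the tert-butyl member holds a diazo compound with a tert-butyl group. Each diazo compound is a chain of three atoms: C5 is double-bonded to N8, N8 is double-bonded to N9, N8 carries a positive charge and N9 a negative one. On the right-hand side the ring runs C5, C6, C7, N9, N8 and back to C5, and the formal charges are gone. That right-hand side has two new bonds, C5-C6 and N9-C7. C5-N8 drops to a single bond, and the triple bond C6-C7 stands as a double bond in the ring. The one group changed from one member to the other is the group on C5: phenyl in the phenyl member, tert-butyl in the tert-butyl member. On each side it sits directly on an atom whose bonds change: on the left-hand side on the end carbon of the diazo chain, on the right-hand side on the ring carbon between N8 and C6.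

One definition serves both members: right-hand side less left-hand side, taken between the separate, relaxed molecules of the two sides; the level B3LYP-D3(BJ)/def2-SVP and electronic energy are common to the four reaction energies; reactants and products keep their gas-phase structures, and the solvent model is applied to these in a single-point calculation; lower means more negative or less positive, and a lower member is named only where the two differ by more than 1.0 kcal/mol.

In the gas phase the reaction energy of the phenyl member is -54.5 kcal/mol and that of the tert-butyl member -62.9 kcal/mol; the tert-butyl member's reaction energy is the lower of the two, by 8.4 kcal/mol.

The reaction energies in a conductor-like polarizable continuum model of acetonitrile are -55.4 kcal/mol (the phenyl member) and -63.3 kcal/mol (the tert-butyl member); the tert-butyl member's reaction energy is the lower of the two, by 7.9 kcal/mol.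

Run the tert-butyl member's reaction forwards and the phenyl member's backwards, on paper: the energy of that exchange is the tert-butyl member's reaction energy less the phenyl member's.

From the gas phase to the conductor-like model of acetonitrile, -0.9 kcal/mol is the shift of the phenyl member's reaction energy and -0.4 kcal/mol that of the tert-butyl member's; that takes the difference from -8.4 kcal/mol to -7.9 kcal/mol: a change of 0.5 kcal/mol.

Within the class (329 counted pairs from 315 reactions), one reaction energy shifts by 1.0 kcal/mol and a pair's difference by 0.6 kcal/mol (median sizes); in eight pairs out of ten the difference changes by 1.6 kcal/mol at most; for the 261 pairs that can be ranked in the gas phase, the ranking in the conductor-like model of acetonitrile is the same in 227, reversed in none and too close to call in 34; this pair is part of that count.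

If a further pair from the class is to be judged, take the difference in the conductor-like model of acetonitrile to be its value in the gas phase: within 1.6 kcal/mol of that value eight times out of ten; the lower member stays the lower in 227 of 261 pairs that can be ranked; for a single reaction energy the median shift is 1.0 kcal/mol, above the difference's 0.6 kcal/mol yet under two times that; whether the continuum model is right in itself, these counts do not say.

In this pair the difference changes by 0.5 kcal/mol, within the rule's 1.6 kcal/mol; and the tert-butyl member keeps the lower reaction energy from the gas phase to the conductor-like model of acetonitrile.

How often such an estimate holds was counted on some computed cases of the class; for further cases it may hold less often.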